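The trifluoromethyl member is drawn as `FC(F)(F)[C:10]([CH:3]=[C:6]=[O:9])=[O:8].C1C[C:5](=[O:7])C1>>FC(F)(F)[C:10]1=[CH:3][C:6](=[O:9])[O:7][C:5]2(CCC2)[O:8]1`, the isobutyl member as `CC(C)C[C:10](=[O:8])[CH:3]=[C:6]=[O:9].C1C[C:5](=[O:7])C1>>CC(C)C[C:10]1=[CH:3][C:6](=[O:9])[O:7][C:5]2(CCC2)[O:8]1`. The two reactions shown share their class: either one, taken from left to right as drawn, is a [4+2] cycloaddition of an alpha-oxoketene with a carbonyl compound to a 1,3-dioxin-4-one. The single change between the two structures is the group on C10: a trifluoromethyl group in the trifluoromethyl member, an isobutyl group in the isobutyl member. The left-hand side of each reaction holds two molecules: an alpha-oxoketene, whose ketone carbon C10 carries O8 and is joined through C3 to the ketene carbon C6 with its oxygen O9, and cyclobutanone, with carbonyl carbon C5 and oxygen O7. The right-hand side holds one molecule, in which a six-membered ring shares one carbon with a four-membered ring. The new bonds are O8-C5 and C6-O7, and C5 is the shared carbon. No connection between two atoms is gone; what is gone is one bond of each of three double bonds: O8-C10, C3-C6 and C5-O7 each drop to a single bond, while C10-C3 rises to a double bond. The group stands on C10 on both sides: on the ketone carbon at the left, on a ring carbon of the C10-C3 double bond at the right. It is therefore attached directly to an atom whose bonds change, and that atom is bonded to O8, one end of a new bond. What is compared throughout is the electronic reaction energy at B3LYP-D3(BJ)/def2-SVP; a reaction energy is, for both members, the difference between the separate, relaxed molecules of the two sides, left-hand side subtracted from right-hand side; reaction energies are ranked with their signs, the more negative being the lower, and not ranked at 1.0 kcal/mol or less apart; the four numbers rest on the structures optimised in the gas phase. The reaction energies in the gas phase are -29.9 kcal/mol (the trifluoromethyl member) and -30.9 kcal/mol (the isobutyl member): too close to call, the difference being 1.0 kcal/mol. The trifluoromethyl member has a reaction energy of -27.0 kcal/mol in a conductor-like polarizable continuum model of acetonitrile, the isobutyl member one of -28.8 kcal/mol; the isobutyl member's reaction energy is the lower of the two, by 1.8 kcal/mol. The difference, the isobutyl member's reaction energy less the trifluoromethyl member's, is what a formal exchange would cost or give: the isobutyl member's reaction forwards together with the trifluoromethyl member's backwards. The step from the gas phase to the conductor-like model of acetonitrile changes the reaction energy of the trifluoromethyl member by +2.9 kcal/mol and that of the isobutyl member by +2.1 kcal/mol; that takes the difference from -1.0 kcal/mol to -1.8 kcal/mol: a change of 0.8 kcal/mol. For 824 pairs from 468 reactions of the class, one reaction energy shifts by 1.7 kcal/mol and a pair's difference by 0.5 kcal/mol (median sizes); in eight pairs out of ten the difference changes by 1.1 kcal/mol at most; ranking is possible in the gas phase for 551 pairs: in the conductor-like model of acetonitrile the ranking comes out the same in 502, opposite in 1, too close to call in 48; this pair was itself counted. For a pair of the class that was not counted, carry the difference in the gas phase over unchanged; eight times out of ten the difference in the conductor-like model of acetonitrile lies within 1.1 kcal/mol of that; the ranking is kept in 502 of 551 ranked pairs; single reaction energies are shifted at least twice as much, 1.7 kcal/mol against 0.5 kcal/mol in the median; what is measured is the change of medium, not the error of the continuum model. The rule, applied to this pair, misses by 0.8 kcal/mol, within the 1.1 kcal/mol allowed; in the gas phase no lower member can be named, while in the conductor-like model of acetonitrile the isobutyl member lies lower.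

How often such an estimate holds was counted on some computed cases of the class; for further cases it may hold less often.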